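In `C[C@H:3]1[CH:1]=[C:6](C(F)(F)F)[CH2:7][S:2]1(=O)=O>>C/[CH:3]=[CH:1]\[C:6](C(F)(F)F)=[CH2:7].O=[S:2]=O`, the bonds that have to break are C3-S2 and C7-S2, the two links that hold sulfur in the ring. S2 leaves with its two oxygens as `O=[S:2]=O`. Among the carbons, C3-C1 rises to a double bond and C6-C7 rises to a double bond, while C1-C6 drops to a single bond. The drawn ring has five atoms, S2, C3, C1, C6 and C7, with a methyl group on C3 and the trifluoromethyl group on C6. As drawn, from left to right, this step is a cheletropic loss of sulfur dioxide from a 3-sulfolene to a diene.

The saddle point and the minima on both sides were optimised at B3LYP-D3(BJ)/def2-SVP, and each further level named below is a single point on those geometries. The discussion covers these four levels on this one saddle point, and it grades none of them against another. How high is the barrier for losing sulfur dioxide, what is the reaction energy, and how far do the two numbers differ from level to level? Energies are given in electronic energy at B3LYP-D3(BJ)/def2-SVP in the gas phase, unless something else is named, and a barrier is counted from the reactant at its lowest located minimum.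

For the geometry's own level, the calculation places the saddle point at a 24.0 kcal/mol barrier in electronic energy above the reactant at its lowest located minimum at B3LYP-D3(BJ)/def2-SVP in the gas phase. The step as a whole carries a reaction energy of 10.4 kcal/mol in electronic energy between the separate, relaxed molecules of the two sides at B3LYP-D3(BJ)/def2-SVP in the gas phase.

What does the same saddle point give when the functional is kept and the basis set is changed? On those geometries, the calculation yields a 29.5 kcal/mol barrier in electronic energy above the reactant at its lowest located minimum at B3LYP-D3(BJ)/def2-TZVP//B3LYP-D3(BJ)/def2-SVP in the gas phase. In electronic energy in the gas phase, the change from B3LYP-D3(BJ)/def2-SVP to B3LYP-D3(BJ)/def2-TZVP//B3LYP-D3(BJ)/def2-SVP raises the barrier, counted from the reactant at its lowest located minimum, by 5.4 kcal/mol. For the step as a whole, the counterpart is a reaction energy of 14.5 kcal/mol in electronic energy between the separate, relaxed molecules of the two sides at B3LYP-D3(BJ)/def2-TZVP//B3LYP-D3(BJ)/def2-SVP in the gas phase.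

And when that basis set is kept and the functional is changed? On the same geometries, the next result is a 37.6 kcal/mol barrier in electronic energy above the reactant at its lowest located minimum at PBE0-D3(BJ)/def2-TZVP//B3LYP-D3(BJ)/def2-SVP in the gas phase. In electronic energy in the gas phase, the change from B3LYP-D3(BJ)/def2-SVP to PBE0-D3(BJ)/def2-TZVP//B3LYP-D3(BJ)/def2-SVP raises the barrier, counted from the reactant at its lowest located minimum, by 13.5 kcal/mol. The step as a whole now carries a reaction energy of 26.4 kcal/mol in electronic energy between the separate, relaxed molecules of the two sides at PBE0-D3(BJ)/def2-TZVP//B3LYP-D3(BJ)/def2-SVP in the gas phase.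

One level remains, a third functional on the basis set of the original optimisation. On those geometries it brings a 33.4 kcal/mol barrier in electronic energy above the reactant at its lowest located minimum at ωB97X-D/def2-SVP//B3LYP-D3(BJ)/def2-SVP in the gas phase. In electronic energy in the gas phase, the change from B3LYP-D3(BJ)/def2-SVP to ωB97X-D/def2-SVP//B3LYP-D3(BJ)/def2-SVP raises the barrier, counted from the reactant at its lowest located minimum, by 9.4 kcal/mol. For the step as a whole, the last number is a reaction energy of 13.9 kcal/mol in electronic energy between the separate, relaxed molecules of the two sides at ωB97X-D/def2-SVP//B3LYP-D3(BJ)/def2-SVP in the gas phase.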